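`O=c1o[cH:7][cH:8][cH:5][cH:4]1.C1CC1[C:9]#[CH:2]`

The bonds that have to be made are C4-C9 and C7-C2, in the reaction `O=c1o[cH:7][cH:8][cH:5][cH:4]1.C1CC1[C:9]#[CH:2]>>O=C1O[C@@H:7]2[CH:8]=[CH:5][C@H:4]1[C:9](C1CC1)=[CH:2]2`. As drawn, from left to right, this step is a Diels-Alder reaction of a 2-pyrone with an alkyne. The pyrone is a six-membered ring of five carbons and one oxygen, and the oxygen is bonded to the carbonyl carbon and to C7. Double bonds join C7 to C8 and C5 to C4 in the drawn ring, and each of these four carbons carries one hydrogen. The alkyne has a triple bond between C9 and C2, with a hydrogen on C2 and a cyclopropyl group on C9. The new bonds pair C9, with its cyclopropyl group, with C4, the ring carbon attached to the carbonyl carbon, and pair C2 with C7, the ring carbon attached to the ring oxygen. C4-C5 and C8-C7 each drop to a single bond, C5-C8 rises to a double bond, and C9-C2 is a double bond in the product. C4 and C7 become stereocentres and the bridgeheads of a bicyclic product, linked by three bridges: the ester group, C5-C8 and C9-C2. Barriers are told in electronic energy, at B3LYP-D3(BJ)/def2-SVP; a barrier is counted from the separated molecules; every structure stays as optimised in the gas phase; a solvent model changes the energy alone. In the gas phase this step's barrier is 19.6 kcal/mol; in a conductor-like polarizable continuum model of toluene it is 20.1 kcal/mol, a shift of +0.5 kcal/mol with the change of medium. In the class as counted, 389 steps, the median of the shifts is +0.7 kcal/mol, and +0.3 kcal/mol to +1.2 kcal/mol is the span of eight in ten; this step belongs to those counted and lies within that span. For a further step that belongs to this class, the barrier in the gas phase plus 0.7 kcal/mol serves as the estimate of the one in the conductor-like model of toluene, plus or minus 0.5 kcal/mol (so far does the span reach from its median); the margin tells how well the one medium's barrier can stand in for the other's, nothing on the continuum model's accuracy; the margin of this class is larger than half of its median shift (0.5 kcal/mol against 0.7 kcal/mol): in eight of ten counted steps the barrier shifts the same way, by +0.3 kcal/mol at one end and +1.2 kcal/mol at the other. Carried out on this step, the rule gives 19.6 kcal/mol plus 0.7 kcal/mol, that is 20.3 kcal/mol; the barrier computed in the conductor-like model of toluene is 20.1 kcal/mol, a distance of 0.2 kcal/mol, inside the margin; had nothing been added, 0.5 kcal/mol would lie between the two.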